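`COCS(=O)(=O)[N:1]=[S@:7](C)[CH2:3][C:5](C)=[CH2:9]`

Let's start with what hangs on the reacting atoms. N1 carries a sulfonyl group, and that sulfonyl sulfur in turn carries a methoxymethyl group. S7 carries a methyl group and the methylene C3. C3 is joined to C5, which bears a second methyl group and is tied by a double bond to the terminal methylene C9.

Here is the step as we draw it: `COCS(=O)(=O)[N:1]=[S@:7](C)[CH2:3][C:5](C)=[CH2:9]>>COCS(=O)(=O)[N:1]([CH2:9][C:5](C)=[CH2:3])[S:7]C`. The step drawn here, read from left to right, is a [2,3] rearrangement of an allyl sulfilimine to an N-allyl sulfenamide.

Reading across, C9-N1 forms and C3-S7 breaks. In the same step, C5-C3 rises to a double bond, and C9-C5 and N1-S7 each drop to a single bond.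

We are looking at one saddle point between these two structures, and its barrier can be quoted in several ways. How high is it? From which starting point do we count? What becomes of the number when we keep the geometries and change the method? And what does a surrounding continuum do to it?

We fix the convention now: energies are given in electronic energy at ωB97M-V/def2-TZVP//B3LYP-D3(BJ)/def2-SVP in the gas phase and a barrier is counted from the reactant at its lowest located minimum, unless something else is named. The saddle point stands at a barrier of 25.0 kcal/mol in electronic energy above the reactant at its lowest located minimum at ωB97M-V/def2-TZVP//B3LYP-D3(BJ)/def2-SVP in the gas phase.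

Where else can the count begin? The minimum at the reactant end of the path is a starting point of its own. The same saddle point has a barrier of 19.3 kcal/mol in electronic energy above the minimum at the reactant end of the path at ωB97M-V/def2-TZVP//B3LYP-D3(BJ)/def2-SVP in the gas phase.

Now we keep the geometries and change the method. Across the methods, the barrier in electronic energy above the reactant at its lowest located minimum in the gas phase, always with the saddle point and the minima on both sides as optimised at B3LYP-D3(BJ)/def2-SVP, comes to 11.5 kcal/mol at B3LYP-D3(BJ)/def2-SVP, 15.7 kcal/mol at B3LYP/6-31G(d), 16.9 kcal/mol at B3LYP-D3(BJ)/def2-TZVP and 25.0 kcal/mol at ωB97M-V/def2-TZVP. Let's take the method of the geometries as our yardstick and read off the shifts one at a time. With B3LYP-D3(BJ)/def2-SVP as the reference, B3LYP/6-31G(d)//B3LYP-D3(BJ)/def2-SVP gives a barrier, counted from the reactant at its lowest located minimum, that is 4.2 kcal/mol higher, in electronic energy in the gas phase. Likewise, with B3LYP-D3(BJ)/def2-SVP as the reference, B3LYP-D3(BJ)/def2-TZVP//B3LYP-D3(BJ)/def2-SVP gives a barrier, counted from the reactant at its lowest located minimum, that is 5.4 kcal/mol higher, in electronic energy in the gas phase.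

Last comes the medium, and what happens when a continuum surrounds the molecule. We take one medium through both continuum models, then the other. The barrier, counted from the reactant at its lowest located minimum, rises by 4.9 kcal/mol on the way from the gas phase into a conductor-like polarizable continuum model of acetonitrile, at B3LYP-D3(BJ)/def2-SVP, in electronic energy. Now we swap the continuum model. The barrier, counted from the reactant at its lowest located minimum, rises by 4.6 kcal/mol on the way from the gas phase into the SMD (solvation model based on density) continuum model of acetonitrile, at B3LYP-D3(BJ)/def2-SVP, in electronic energy. Now the second medium. The barrier, counted from the reactant at its lowest located minimum, rises by 2.6 kcal/mol on the way from the gas phase into a conductor-like polarizable continuum model of toluene, at B3LYP-D3(BJ)/def2-SVP, in electronic energy. We swap the continuum model once again. The barrier, counted from the reactant at its lowest located minimum, rises by 1.9 kcal/mol on the way from the gas phase into the SMD (solvation model based on density) continuum model of toluene, at B3LYP-D3(BJ)/def2-SVP, in electronic energy.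

Where does the step lead? The step has a reaction energy that comes to -31.9 kcal/mol in electronic energy between the minima at the two ends of the path at B3LYP-D3(BJ)/def2-SVP in the gas phase. It also has a reaction energy that comes to -22.8 kcal/mol in electronic energy between the minima at the two ends of the path at ωB97M-V/def2-TZVP//B3LYP-D3(BJ)/def2-SVP in the gas phase.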